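The forecaster looked at the reaction `[CH2:4](CCC[N:2]1[C@](CC[C@H](NC(=O)C2CC2)C1)(CO[C@H](C)c1cc(C(F)(F)F)cc(c1)C(F)(F)F)c1ccccc1)[Br:1]>>N(C(C1CC1)=O)[C@H]1CC[C@@]([N+:2]2(C1)[CH2:4]CCC2)(CO[C@H](C)c1cc(C(F)(F)F)cc(C(F)(F)F)c1)c1ccccc1.[Br-:1]`. It thought of the lone pair on N2 attacking C4 of its own chain and expelling bromide. In kind, the step is a cyclisation in which an amine displaces bromide from its own chain. As drawn, N2-C4 forms and C4-Br1 breaks, and the product bears a formal positive charge on N2 beside a bromide anion. The forecaster reasoned that two neutral groups would become a cation and an anion. It argued that in the gas phase the developing charge separation would find support only in the attraction within the pair and in nearby polarizable groups. The forecaster expected this to raise the barrier. It reasoned that bromide would have to be well along in leaving before the charge was adequately supported. The forecaster judged that closing a five-membered ring should be geometrically accessible. It thought that a tertiary amine should be a better nucleophile than simple amines. The forecaster expected the large polarizable substituents to help stabilize the cation. It expected these points to lower the barrier. The forecaster expected the fully substituted carbon next to N2, with its phenyl group and ether arm, to raise the cost of forming the fourth bond. It reasoned that the tether would bend the angle at C4 away from linear. From this balance the forecaster concluded on a figure for the barrier. At the transition state it expected C4-Br1 to be stretched from its usual length. It expected N2-C4 to be longer than a finished bond but well developed. Both geometries and energies were taken from a neural network potential, OrbMol v2. In what comes next, values are gas-phase electronic energy, counted from the reactant-side minimum. For the step as a whole the calculation shows a reaction energy of 11.0 kcal/mol, between the path's two minima, where the products lie together as an ion pair. The step has to overcome a 26.9 kcal/mol barrier. The blind guess of 23.0 kcal/mol for the barrier lies 3.9 kcal/mol under the calculated value. GFN2-xTB provided the bond orders, of Wiberg's kind. The computed transition state carries a bond order of 0.35 for N2-C4 in the transition state beside a bond order of 0.51 for C4-Br1. The leaving group comes next. The reactant has a C4-Br1 length of 1.96 Å at the path's reactant end, and the saddle point has C4-Br1 of length 2.56 Å at the transition state. The guess of 2.55 Å for C4-Br1 is 0.01 Å shorter than the calculated value. The new bond remains. The product has an N2-C4 length of 1.55 Å at the path's product end, and the saddle point has N2-C4 at 2.03 Å at the transition state. The guess of 2.08 Å for N2-C4 is 0.05 Å longer than the calculated value. The path began from one initial conformer. The potential was trained to match ωB97M-V with def2-TZVPD. The reaction energy is uphill only because nothing solvates the ions in the gas phase: in a polar solvent such a ring closure runs downhill, to the ammonium salt.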